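Start with the bonds that have to be made and broken, and read them off the labels of the step as drawn: `COC(OC)[C:9](=[O:8])[N-:4][N+:2]#[C:5]c1ccccc1>>COC(OC)[c:9]1[o:8][c:5](-c2ccccc2)[n:2][n:4]1`. The step drawn here, read from left to right, is a ring closure of an N-acyl nitrile imine to a 1,3,4-oxadiazole. What do you have to make? One new bond, C5-O8. What do you have to break? Nothing outright: every other pair of bonded atoms stays bonded, and the remaining changes are changes of bond order. C9-O8 drops to a single bond. N4-C9 rises to a double bond. C5-N2 is a triple bond on the left of the arrow and a double bond on the right.

Now read the reactant along its chain. O8 is the carbonyl oxygen on C9. C9 is joined to N4, which carries the formal negative charge. N4 is joined to N2, which carries the formal positive charge, and N2 is triply bonded to C5. What sits at the two carbons? C9 bears a carbon with two methoxy groups and one hydrogen, and C5 bears a phenyl ring. So you have a chain of five atoms, O8, C9, N4, N2 and C5, with an oxygen at one end and a carbon at the other.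

And what is new in the product? C5-O8 closes that chain into a five-membered ring of one oxygen, two nitrogens and two carbons, and both formal charges are gone. C5 now bears O8, N2 and the phenyl ring.

Geometries from B3LYP-D3(BJ)/def2-SVP; on them electronic energies in the gas phase, barriers from the reactant at its lowest located minimum. Between B3LYP/def2-SVP and B3LYP-D3(BJ)/def2-SVP this step's barrier moves by -1.3 kcal/mol: from 7.0 kcal/mol to 5.7 kcal/mol. The class's own record, 49 steps computed alike: a median move of -1.2 kcal/mol, eight of ten from -1.3 kcal/mol to -0.9 kcal/mol: this step lies at the lower edge of that span. For a next step of this class computed alike: add the class's median to the barrier at B3LYP/def2-SVP and allow for 0.3 kcal/mol: in eight of ten or more of these steps the sum lay that near the barrier at B3LYP-D3(BJ)/def2-SVP. This step's own sum, 5.8 kcal/mol, misses its barrier at B3LYP-D3(BJ)/def2-SVP by 0.1 kcal/mol: within the allowance; taken as it is, the barrier at B3LYP/def2-SVP misses that at B3LYP-D3(BJ)/def2-SVP by 1.3 kcal/mol; this step is one of the 49 steps counted.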